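What exactly is "the barrier" of this step, if one saddle point can carry several numbers?

Start from the drawing: `CC[C:4]1=[CH:7][CH:5]=[CH:1]C1.c1coc(C[CH:3]=[O:6])n1>>CC[C@:4]12C[C@H:1]([CH:5]=[CH:7]1)[O:6][C@H:3]2Cc1ncco1`. An ethyl group sits on C4, and C4 is one end of the pair of double bonds in the five-membered ring. C1 at the other end bears no group beyond hydrogen. C3 is the aldehyde carbon, with O6 as its oxygen and a methylene group next to it that links to the oxazole ring.

As drawn, from left to right, this step is a hetero-Diels-Alder reaction of a diene with a heterodienophile.

Two bonds form, C4-C3 and C1-O6. C7-C5 rises to a double bond, while C4-C7, C5-C1 and C3-O6 each drop to a single bond.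

What would one expect from these structures alone? The forecaster reasoned that the aldehyde was not activated by a strong withdrawing group. It expected the oxazole ring to polarize the carbonyl only weakly from one carbon away. It judged the carbonyl a sluggish partner and it expected a barrier above that of a simple alkene. The forecaster reasoned that the two new sigma bonds would be paid for with a strong carbonyl pi bond and an alkene pi bond. It expected a penalty from the bicyclic skeleton and a net release of energy smaller than in a carbon-only cycloaddition.

For the climb itself, what follows is electronic energy at ωB97M-V/def2-TZVP on geometries from B3LYP-D3(BJ)/def2-SVP in the gas phase, with each barrier counted from the separated molecules, wherever nothing else is named. The transition state computed for this step is the exo one; the endo one lies lower in energy. The calculation arrives at a barrier of 20.3 kcal/mol above the separated molecules, in electronic energy at ωB97M-V/def2-TZVP//B3LYP-D3(BJ)/def2-SVP in the gas phase. The blind forecast of 27.0 kcal/mol for the barrier in electronic energy above the separated molecules at ωB97M-V/def2-TZVP//B3LYP-D3(BJ)/def2-SVP in the gas phase came out 6.7 kcal/mol too high.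

Now let us walk through the kinds of energy, keeping the same saddle point. Zero-point energy enters next, as a barrier of 22.8 kcal/mol above the separated molecules, in electronic energy with zero-point energy at ωB97M-V/def2-TZVP//B3LYP-D3(BJ)/def2-SVP in the gas phase. Enthalpy brings a barrier of 21.8 kcal/mol above the separated molecules, in enthalpy at ωB97M-V/def2-TZVP//B3LYP-D3(BJ)/def2-SVP in the gas phase. In free energy the count is a barrier of 36.9 kcal/mol above the separated molecules, in free energy (harmonic, 1 atm) at ωB97M-V/def2-TZVP//B3LYP-D3(BJ)/def2-SVP in the gas phase.

The treatment of low modes after Grimme gives each vibration an entropy between that of a harmonic oscillator and that of a free rotor, closer to the rotor the softer the vibration, while zero-point energy and enthalpy stay harmonic. With those low modes the calculation has a barrier of 37.4 kcal/mol above the separated molecules, in free energy (low modes after Grimme, 1 atm) at ωB97M-V/def2-TZVP//B3LYP-D3(BJ)/def2-SVP in the gas phase.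

The standard state is the remaining switch. Computed for it are a barrier of 35.0 kcal/mol above the separated molecules, in free energy (harmonic, 1 M) at ωB97M-V/def2-TZVP//B3LYP-D3(BJ)/def2-SVP in the gas phase, and a barrier of 35.5 kcal/mol above the separated molecules, in free energy (low modes after Grimme, 1 M) at ωB97M-V/def2-TZVP//B3LYP-D3(BJ)/def2-SVP in the gas phase.

All of this counts from the separated molecules. The two partners also meet in a complex at the reactant end of the path, and that minimum is a starting point of its own. From there the saddle point stands at a barrier of 26.6 kcal/mol above the complex of the two partners, in electronic energy at ωB97M-V/def2-TZVP//B3LYP-D3(BJ)/def2-SVP in the gas phase. The same start also yields a barrier of 31.9 kcal/mol above the complex of the two partners, in free energy (harmonic, 1 M) at ωB97M-V/def2-TZVP//B3LYP-D3(BJ)/def2-SVP in the gas phase.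

Where does the step lead? The path ends with a -7.1 kcal/mol reaction energy between the minima at the two ends of the path, in electronic energy at ωB97M-V/def2-TZVP//B3LYP-D3(BJ)/def2-SVP in the gas phase. Its two ends also show a -2.0 kcal/mol reaction energy between the minima at the two ends of the path, in electronic energy at B3LYP-D3(BJ)/def2-SVP in the gas phase. The two sides span a -13.5 kcal/mol reaction energy between the separate, relaxed molecules of the two sides, in electronic energy at ωB97M-V/def2-TZVP//B3LYP-D3(BJ)/def2-SVP in the gas phase. The blind forecast of -14.0 kcal/mol for the reaction energy in electronic energy between the separate, relaxed molecules of the two sides at ωB97M-V/def2-TZVP//B3LYP-D3(BJ)/def2-SVP in the gas phase came out 0.5 kcal/mol too low, which counts as a hit.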